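Start with the groups at the reacting atoms, as drawn: `[CH2:9]=[O+:8][O-:5].N#Cc1cccc([CH:7]=[CH2:4])c1>>N#Cc1cccc([C@@H:7]2[CH2:9][O:8][O:5][CH2:4]2)c1`. The step drawn here, read from left to right, is a 1,3-dipolar cycloaddition of a carbonyl oxide to an alkene. The carbonyl oxide `[CH2:9]=[O+:8][O-:5]` has three heavy atoms in a row: C9, a methylene end with two hydrogens, is double-bonded to O8, which carries the positive formal charge, and O8 is singly bonded to O5, which carries the negative one. The alkene `N#Cc1cccc([CH:7]=[CH2:4])c1` has a benzene ring on C7, so C7 holds one hydrogen and that ring, while C4, the other alkene carbon, is a methylene end with two hydrogens. The benzene ring also carries a cyano group, meta to C7. The product `N#Cc1cccc([C@@H:7]2[CH2:9][O:8][O:5][CH2:4]2)c1` is a single neutral molecule with a five-membered ring, running C7, C9, O8, O5, C4 and back to C7, and its two oxygens are adjacent. Two bonds are new on the product side: C9-C7 forms and O5-C4 forms. C9-O8 drops to a single bond, and C7-C4 drops to a single bond. The formal charges on O8 and O5 are gone on the product side. C7 is drawn there with a stereo mark, but it is not a stereocentre: its two branches in the five-membered ring differ only in their labels. By reaction energy is meant the difference between the separate, relaxed molecules of the two sides; the geometries come from B3LYP-D3(BJ)/def2-SVP and stay the same at both levels; the energies are electronic, in the gas phase. For this step the calculation gives a reaction energy of -59.7 kcal/mol at B3LYP/def2-SVP and of -64.7 kcal/mol at B3LYP-D3(BJ)/def2-SVP; that is a shift of -5.0 kcal/mol. Among the 241 steps counted for this class, the shift has a median of -5.2 kcal/mol, eight of ten from -6.5 kcal/mol to -4.5 kcal/mol; this step is among those counted and lies inside that span. On a further step of the class, the class's rule gives its reaction energy at B3LYP-D3(BJ)/def2-SVP as the one at B3LYP/def2-SVP less 5.2 kcal/mol; the margin is 1.3 kcal/mol (how far the span above reaches from its median); it is the shift's spread that the margin measures: how near either level comes to the true value is another matter. This step by the rule: -59.7 kcal/mol less 5.2 kcal/mol comes to -64.9 kcal/mol; the value computed at B3LYP-D3(BJ)/def2-SVP is -64.7 kcal/mol, 0.2 kcal/mol away, inside the margin.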